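Start with what the forecaster could see, and what it could not. It saw the open chain `C/[N:9]=[C:8](O)/[C:7](O)=[CH:5]\C` and the ring `C[N:9]1[C:8](O)=[C:7](O)[CH:5]1C`, the bonds that change, and the level and medium of the calculation. It saw no energy, no length and no bond order.

What do the drawings tell you by themselves? N9 is doubly bonded to C8, C8 is singly bonded to C7, and C7 is doubly bonded to C5. Each of C8 and C7 carries a hydroxyl group, and each of N9 and C5 carries a methyl group. The two ends of this chain of four atoms meet and C5-N9 forms. In the product the only double bond left lies between C8 and C7, inside a four-membered ring.

Now the forecast. The forecaster reasoned that closing an open conjugated chain into a small ring should cost energy. It thought that the two hydroxyl groups would delocalise better in the open chain than on the single double bond of the ring. It reasoned that the two methyl groups would be pushed toward each other while the ends twist. The forecaster judged that the lone pair on nitrogen would do little to ease such a closure. From all this a costly climb was expected. The forecaster argued that a step so costly in energy should have a late transition state, and that the new bond would already be fairly short there.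

How close have the two ends come at the saddle point? The optimised structure has C5-N9 measuring 2.06 Å at the transition state, against C5-N9 measuring 1.51 Å at the product end of the path. On that distance, the blind forecast of 2.00 Å for C5-N9 at the transition state came out 0.06 Å too short, which counts as a hit.

How far along is the bonding? One convention is needed here: the charges are IAO charges and the bond orders are of Wiberg's kind, in the IAO basis, at B3LYP-D3(BJ)/def2-SVP. The new link appears as C5-N9 with a bond order of 0.52 at the transition state. Around the ring of four reacting atoms you find C7-C5 with a bond order of 1.24, C8-C7 with a bond order of 1.37 and C8-N9 with a bond order of 1.35. C5-N9 has covered 53% of the way to its product bond order. The blind forecast that the transition state would be late does not hold: the saddle point is central.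

What about the course of the path? In the calculation the path runs in one stage.

That leaves the energies, and you need their convention too: energies are given in electronic energy at M06-2X/def2-TZVP//B3LYP-D3(BJ)/def2-SVP in the gas phase, unless something else is named, and a barrier is counted from the minimum at the reactant end of the path. Going from chain to ring comes with a reaction energy of 27.7 kcal/mol in electronic energy between the minima at the two ends of the path at M06-2X/def2-TZVP//B3LYP-D3(BJ)/def2-SVP in the gas phase. How high is the climb? The saddle point stands for a 58.5 kcal/mol barrier in electronic energy above the minimum at the reactant end of the path at M06-2X/def2-TZVP//B3LYP-D3(BJ)/def2-SVP in the gas phase. As to its height, the blind forecast of 40.0 kcal/mol for the barrier in electronic energy above the minimum at the reactant end of the path at M06-2X/def2-TZVP//B3LYP-D3(BJ)/def2-SVP in the gas phase came out 18.5 kcal/mol too low.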